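`[CH2:1]=[CH2:3].NC(=O)[CH:4](N)[OH:2]`

Let me look at what is drawn. C4 carries four groups: an amino group, an amide group, the hydroxyl oxygen O2 and the hydrogen H4. O2 carries H2. The partner is `[CH2:1]=[CH2:3]`, with two bare methylene ends, C1 and C3. Nothing else sits on them.

Now the bonds. H4 passes from C4 to C1, and H2 passes from O2 to C3. C1-H4 forms and C3-H2 forms. H4-C4 breaks and H2-O2 breaks. C4-O2 rises to a double bond. C3-C1 drops to a single bond. The amino group and the amide group stay on C4 as drawn. The two products are `[CH3:3][CH3:1]` and `NC(=O)[C:4](N)=[O:2]`. I commit to that picture of the step. At the saddle point the reacting atoms form a ring of six atoms: C1, H4, C4, O2, H2 and C3.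

My questions are plain. How high is the barrier? What is the reaction energy? How far do those numbers differ from level to level?

I need an energy now. The level is B3LYP-D3(BJ)/def2-SVP in the gas phase and the energies are given in electronic energy, unless something else is named; a barrier is counted from the separated molecules. The saddle point and the minima on both sides were optimised at B3LYP-D3(BJ)/def2-SVP. Every other level here is a single point on those geometries.

I start at the geometry's own level. The calculation gives a barrier in electronic energy above the separated molecules at B3LYP-D3(BJ)/def2-SVP in the gas phase that comes to 25.0 kcal/mol. For the whole step I write down a -37.0 kcal/mol reaction energy in electronic energy between the separate, relaxed molecules of the two sides at B3LYP-D3(BJ)/def2-SVP in the gas phase.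

Next I remove the dispersion term and keep the basis set. That leaves a barrier in electronic energy above the separated molecules at B3LYP/def2-SVP//B3LYP-D3(BJ)/def2-SVP in the gas phase that comes to 29.2 kcal/mol. Beside it stands a -37.6 kcal/mol reaction energy in electronic energy between the separate, relaxed molecules of the two sides at B3LYP/def2-SVP//B3LYP-D3(BJ)/def2-SVP in the gas phase. At B3LYP-D3(BJ)/def2-SVP, in electronic energy, the D3(BJ) dispersion term lowers the barrier, counted from the separated molecules, by 4.2 kcal/mol.

Now I change functional and basis set at once. What does M06-2X/def2-TZVP say? On those geometries I find a barrier in electronic energy above the separated molecules at M06-2X/def2-TZVP//B3LYP-D3(BJ)/def2-SVP in the gas phase that comes to 33.8 kcal/mol. For the step as a whole I note a -31.4 kcal/mol reaction energy in electronic energy between the separate, relaxed molecules of the two sides at M06-2X/def2-TZVP//B3LYP-D3(BJ)/def2-SVP in the gas phase. In electronic energy in the gas phase, the change from B3LYP-D3(BJ)/def2-SVP to M06-2X/def2-TZVP//B3LYP-D3(BJ)/def2-SVP raises the barrier, counted from the separated molecules, by 8.8 kcal/mol.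

One level remains, with the same basis set and another functional. What does ωB97M-V/def2-TZVP say? Here I get a barrier in electronic energy above the separated molecules at ωB97M-V/def2-TZVP//B3LYP-D3(BJ)/def2-SVP in the gas phase that comes to 34.7 kcal/mol. The step itself carries a -32.6 kcal/mol reaction energy in electronic energy between the separate, relaxed molecules of the two sides at ωB97M-V/def2-TZVP//B3LYP-D3(BJ)/def2-SVP in the gas phase. In electronic energy in the gas phase, the change from B3LYP-D3(BJ)/def2-SVP to ωB97M-V/def2-TZVP//B3LYP-D3(BJ)/def2-SVP raises the barrier, counted from the separated molecules, by 9.7 kcal/mol.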